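Start with the groups on the reacting atoms. In `COC(=O)[C:4](C)=[N+:7]=[N-:9]` the carbon C4 carries a methyl group and an ester group, and N7 stands between C4 and the terminal N9, with a formal positive charge on N7 and a formal negative charge on N9. In `CC/[CH:5]=[N:3]/C` the carbon C5 carries an ethyl group and one hydrogen, and N3 carries a methyl group.

What do these two molecules become? The step as drawn is `COC(=O)[C:4](C)=[N+:7]=[N-:9].CC/[CH:5]=[N:3]/C>>CC[C@@H:5]1[C@@:4](C)(C(=O)OC)[N:7]=[N:9][N:3]1C`. As drawn, from left to right, this step is a 1,3-dipolar cycloaddition of a diazo compound to an imine. Reading the two sides against each other, C4-C5 is a new bond and N9-N3 is a new bond. C4-N7 drops to a single bond, and C5-N3 drops to a single bond.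

Where does the structure of the saddle point come from? At the saddle point the reacting atoms form a ring of five atoms. That structure and the minima on both sides were optimised at B3LYP-D3(BJ)/def2-SVP in the gas phase, and every other level in this text is a single point on those geometries.

How high is the barrier at the geometry's own level? For what comes next, here the level is B3LYP-D3(BJ)/def2-SVP in the gas phase, energies are told in electronic energy and a barrier is measured from the separated molecules, save where something else is named. The calculation finds a barrier that comes to 20.4 kcal/mol above the separated molecules, in electronic energy at B3LYP-D3(BJ)/def2-SVP in the gas phase.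

What do the other levels give for this one saddle point? Taking them one functional after another, and one basis set after another, the opening single point yields a barrier that comes to 30.4 kcal/mol above the separated molecules, in electronic energy at B3LYP/def2-SVP//B3LYP-D3(BJ)/def2-SVP in the gas phase. The next one shows a barrier that comes to 23.8 kcal/mol above the separated molecules, in electronic energy at B3LYP-D3(BJ)/def2-TZVP//B3LYP-D3(BJ)/def2-SVP in the gas phase. Another functional brings a barrier that comes to 22.2 kcal/mol above the separated molecules, in electronic energy at PBE0-D3(BJ)/def2-TZVP//B3LYP-D3(BJ)/def2-SVP in the gas phase. Two single points remain. One of them shows a barrier that comes to 22.8 kcal/mol above the separated molecules, in electronic energy at ωB97X-D/def2-SVP//B3LYP-D3(BJ)/def2-SVP in the gas phase. The other shows a barrier that comes to 26.0 kcal/mol above the separated molecules, in electronic energy at ωB97X-D/def2-TZVP//B3LYP-D3(BJ)/def2-SVP in the gas phase.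

Now the reaction energies, taken in the same order. The geometry's own level has a -19.1 kcal/mol reaction energy between the separate, relaxed molecules of the two sides, in electronic energy at B3LYP-D3(BJ)/def2-SVP in the gas phase. The opening single point has a -9.4 kcal/mol reaction energy between the separate, relaxed molecules of the two sides, in electronic energy at B3LYP/def2-SVP//B3LYP-D3(BJ)/def2-SVP in the gas phase. Next stands a -12.5 kcal/mol reaction energy between the separate, relaxed molecules of the two sides, in electronic energy at B3LYP-D3(BJ)/def2-TZVP//B3LYP-D3(BJ)/def2-SVP in the gas phase. Another functional brings a -22.5 kcal/mol reaction energy between the separate, relaxed molecules of the two sides, in electronic energy at PBE0-D3(BJ)/def2-TZVP//B3LYP-D3(BJ)/def2-SVP in the gas phase. The remaining pair consists of a -26.7 kcal/mol reaction energy between the separate, relaxed molecules of the two sides, in electronic energy at ωB97X-D/def2-SVP//B3LYP-D3(BJ)/def2-SVP in the gas phase and a -20.7 kcal/mol reaction energy between the separate, relaxed molecules of the two sides, in electronic energy at ωB97X-D/def2-TZVP//B3LYP-D3(BJ)/def2-SVP in the gas phase.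

How far does each barrier stand from the one at the geometry's own level? The dispersion term comes in a statement of its own: at B3LYP-D3(BJ)/def2-SVP, in electronic energy, the D3(BJ) dispersion term lowers the barrier, counted from the separated molecules, by 10.0 kcal/mol. For the next level in the order, going from B3LYP-D3(BJ)/def2-SVP to B3LYP-D3(BJ)/def2-TZVP//B3LYP-D3(BJ)/def2-SVP, in electronic energy in the gas phase, raises the barrier, counted from the separated molecules, by 3.4 kcal/mol. Then, going from B3LYP-D3(BJ)/def2-SVP to PBE0-D3(BJ)/def2-TZVP//B3LYP-D3(BJ)/def2-SVP, in electronic energy in the gas phase, raises the barrier, counted from the separated molecules, by 1.8 kcal/mol. The remaining pair comes one basis set at a time. With the first of them, going from B3LYP-D3(BJ)/def2-SVP to ωB97X-D/def2-SVP//B3LYP-D3(BJ)/def2-SVP, in electronic energy in the gas phase, raises the barrier, counted from the separated molecules, by 2.4 kcal/mol. And with the second, going from B3LYP-D3(BJ)/def2-SVP to ωB97X-D/def2-TZVP//B3LYP-D3(BJ)/def2-SVP, in electronic energy in the gas phase, raises the barrier, counted from the separated molecules, by 5.6 kcal/mol.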